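Student: What changes between the two sides of this step, atom by atom?

Tutor: Let us read the groups off the drawing, one molecule at a time: `CO[C:5](=[CH2:6])[C:1](OC)=[CH2:7].CC[CH:8]=[S:3]>>CC[C@@H:8]1[CH2:6][C:5](OC)=[C:1](OC)[CH2:7][S:3]1`. The step drawn here, read from left to right, is a hetero-Diels-Alder reaction of a diene with a thiocarbonyl compound. The diene, `[CH2:6]=[C:5](OC)[C:1](=[CH2:7])OC`, is a chain of four carbons in the order C6, C5, C1, C7, with its double bonds at C6-C5 and C1-C7. Its inner carbons, C5 and C1, each bear a methoxy group, and its ends, C6 and C7, are methylene ends with nothing on them but hydrogen. The thiocarbonyl compound, `CC[CH:8]=[S:3]`, has its double bond at C8-S3, and C8 bears an ethyl group and one hydrogen. The product side holds one molecule, `CC[C@@H:8]1[CH2:6][C:5](OC)=[C:1](OC)[CH2:7][S:3]1`, with a six-membered ring of S3, C8, C6, C5, C1 and C7. C6-C8 is a new bond, joining one methylene end to the carbon with the ethyl group. C7-S3 is a new bond, joining the other methylene end to sulfur. C8-S3 drops to a single bond. C6-C5 drops to a single bond, and C1-C7 drops to a single bond. C5-C1 rises to a double bond. C8 is drawn with a defined configuration in the product.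

All energies are electronic energies in the gas phase; one set of geometries, optimised at B3LYP-D3(BJ)/def2-SVP, serves both levels; a reaction energy is the difference between the separate, relaxed molecules of the two sides. For this step the calculation gives a reaction energy of -32.0 kcal/mol at B3LYP-D3(BJ)/def2-SVP and of -26.8 kcal/mol at B3LYP-D3(BJ)/def2-TZVP; the shift is +5.2 kcal/mol. Over 160 counted steps of this class, the shift has its median at +5.4 kcal/mol; +4.4 kcal/mol to +6.3 kcal/mol holds eight of ten; this step, one of those counted, lies inside that span. For a further step in this class, the reaction energy at B3LYP-D3(BJ)/def2-TZVP is estimated as the one at B3LYP-D3(BJ)/def2-SVP plus 5.4 kcal/mol, give or take 1.0 kcal/mol, as far as that span reaches from the median; it is the shift's spread that the margin measures: how near either level comes to the true value is another matter. Worked on this step, -32.0 kcal/mol plus 5.4 kcal/mol makes -26.6 kcal/mol, against -26.8 kcal/mol at B3LYP-D3(BJ)/def2-TZVP, a gap of 0.2 kcal/mol, inside the margin; if the 5.4 kcal/mol is left out, the gap comes to 5.2 kcal/mol.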